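I need the bonds made and broken in `COC(=O)[N:8]=[N+:1]=[N-:4].O=C1C=CC(=O)N1C[CH:5]=[CH2:2]>>COC(=O)[N:8]1[N:1]=[N:4][CH2:2][C@H:5]1CN1C(=O)C=CC1=O`. N8-C5 is a new bond. N4-C2 is a new bond. C5-C2 drops to a single bond, and N8-N1 drops to a single bond. No bond breaks as drawn. N8, N1, N4, C2 and C5 close a ring of five atoms. The ester group stays on N8, and the side chain stays on C5.

As drawn, from left to right, this step is a 1,3-dipolar cycloaddition of an azide to an alkene.

Now I ask the plain thing. How high is the barrier of this step? Which kind of energy do I mean by that? From which zero do I count? One saddle point can carry several numbers, and I want each in its place. I fix my setting now: the setting, unless another is named: electronic energy, ωB97M-V/def2-TZVP//B3LYP-D3(BJ)/def2-SVP, the gas phase, with a barrier measured from the separated molecules. The calculation gives a 16.8 kcal/mol barrier at ωB97M-V/def2-TZVP//B3LYP-D3(BJ)/def2-SVP in the gas phase, in electronic energy, above the separated molecules.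

I move on to the vibrations. Zero-point energy comes in, and I write a 17.8 kcal/mol barrier at ωB97M-V/def2-TZVP//B3LYP-D3(BJ)/def2-SVP in the gas phase, in electronic energy with zero-point energy, above the separated molecules. Next I take enthalpy, which brings a 17.3 kcal/mol barrier at ωB97M-V/def2-TZVP//B3LYP-D3(BJ)/def2-SVP in the gas phase, in enthalpy, above the separated molecules. Then comes free energy, and the saddle point carries a 31.0 kcal/mol barrier at ωB97M-V/def2-TZVP//B3LYP-D3(BJ)/def2-SVP in the gas phase, in free energy (harmonic, 1 atm), above the separated molecules.

The soft vibrations need a decision. The treatment after Grimme gives each vibration an entropy between that of a harmonic oscillator and that of a free rotor, the softer the vibration the closer to the rotor, and it keeps zero-point energy and enthalpy harmonic. With that treatment I note a 32.0 kcal/mol barrier at ωB97M-V/def2-TZVP//B3LYP-D3(BJ)/def2-SVP in the gas phase, in free energy (low modes after Grimme, 1 atm), above the separated molecules.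

Now I change the standard state and keep the rest. The harmonic treatment carries a 29.1 kcal/mol barrier at ωB97M-V/def2-TZVP//B3LYP-D3(BJ)/def2-SVP in the gas phase, in free energy (harmonic, 1 M), above the separated molecules. The treatment after Grimme carries a 30.1 kcal/mol barrier at ωB97M-V/def2-TZVP//B3LYP-D3(BJ)/def2-SVP in the gas phase, in free energy (low modes after Grimme, 1 M), above the separated molecules.

So far I have counted from the separated molecules. The two partners also form a complex, and the path can start there. How far apart do the two zeros lie? Counted from the complex of the two partners the barrier in electronic energy at B3LYP-D3(BJ)/def2-SVP in the gas phase is 9.2 kcal/mol higher than counted from the separated molecules. The depth of the complex is no sharp number here: in a double-zeta basis close partners borrow each other's basis functions, and that lowers both the complex and the transition state by a few kcal/mol against the separated molecules.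

Now I take the complex as my zero and go back to the bare energy. Here I write a 22.8 kcal/mol barrier at ωB97M-V/def2-TZVP//B3LYP-D3(BJ)/def2-SVP in the gas phase, in electronic energy, above the complex of the two partners. For the free energy with the low-mode treatment I write a 24.8 kcal/mol barrier at ωB97M-V/def2-TZVP//B3LYP-D3(BJ)/def2-SVP in the gas phase, in free energy (low modes after Grimme, 1 atm), above the complex of the two partners.

One question remains: where does the step lead? The step has a -28.9 kcal/mol reaction energy at ωB97M-V/def2-TZVP//B3LYP-D3(BJ)/def2-SVP in the gas phase, in electronic energy, between the minima at the two ends of the path. It also shows a -24.6 kcal/mol reaction energy at B3LYP-D3(BJ)/def2-SVP in the gas phase, in electronic energy, between the minima at the two ends of the path.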